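Read as drawn, the two partners carry their substituents directly on the reacting atoms. In `Br[C:3]#[N+:6][O-:9]`, C3 bears the bromine and is joined through N6 to the negatively charged O9. In `COC(=O)[C:5](Cl)=[CH2:2]`, C5 bears both the chlorine and the methyl ester group, while C2 is an unsubstituted methylene end. The product `COC(=O)[C@:5]1(Cl)[C:3](Br)=[N:6][O:9][CH2:2]1` shows what has to happen: C3-C5 forms and O9-C2 forms, C5 ends up with four non-hydrogen neighbours, C3-N6 drops from a triple to a double bond, and C5-C2 drops to a single bond. At the saddle point the reacting atoms make up a ring of five atoms, with the ester carbonyl group s-cis to the reacting C5-C2 double bond.

From the structures alone, the forecaster reasoned that both partners are electron-poor and that this pairing would keep the barrier from being low. It reasoned that a dipole of this kind should be reactive by nature and cheap to bend, and that the bromine should add little to the cost. The forecaster expected the bond to the fully substituted C5 to raise the saddle point above that of an ordinary addition of this type, and it thought that the nearby ester group would add to this. For the reaction energy, the forecaster expected a strong release from trading pi bonds for two sigma bonds and from the loss of charge separation. It thought that the quaternary carbon and the lost conjugation of ester and alkene would trim that release.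

A convention comes before any value: energies are given in electronic energy at ωB97M-V/def2-TZVP//B3LYP-D3(BJ)/def2-SVP in the gas phase, unless something else is named, and a barrier is counted from the separated molecules. For this saddle point the calculation finds a barrier in electronic energy above the separated molecules at ωB97M-V/def2-TZVP//B3LYP-D3(BJ)/def2-SVP in the gas phase that comes to 10.5 kcal/mol. On the height of the saddle point, the blind forecast of 13.0 kcal/mol for the barrier in electronic energy above the separated molecules at ωB97M-V/def2-TZVP//B3LYP-D3(BJ)/def2-SVP in the gas phase came out 2.5 kcal/mol too high. The blind forecast of -42.0 kcal/mol for the reaction energy in electronic energy between the separate, relaxed molecules of the two sides at ωB97M-V/def2-TZVP//B3LYP-D3(BJ)/def2-SVP in the gas phase came out 9.7 kcal/mol too high.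

The same saddle point can be quoted in other kinds of energy. With vibrations in their ground state included, going from electronic energy to electronic energy with zero-point energy at B3LYP-D3(BJ)/def2-SVP in the gas phase moves the barrier, counted from the separated molecules, by 0.5 kcal/mol, which counts as about the same. The enthalpy of activation is the difference in enthalpy between the transition state and the reactants, that is, the electronic difference with zero-point and thermal terms included. For this step, going from electronic energy to enthalpy at B3LYP-D3(BJ)/def2-SVP in the gas phase moves the barrier, counted from the separated molecules, by 0.2 kcal/mol, which counts as about the same. The next kind is the free energy, where the computed value is a barrier in free energy (harmonic, 1 atm) above the separated molecules at ωB97M-V/def2-TZVP//B3LYP-D3(BJ)/def2-SVP in the gas phase that comes to 23.6 kcal/mol. Treating the low modes differently leads to a barrier in free energy (low modes after Grimme, 1 atm) above the separated molecules at ωB97M-V/def2-TZVP//B3LYP-D3(BJ)/def2-SVP in the gas phase that comes to 23.7 kcal/mol. Changing the standard state as well, one arrives at a barrier in free energy (low modes after Grimme, 1 M) above the separated molecules at ωB97M-V/def2-TZVP//B3LYP-D3(BJ)/def2-SVP in the gas phase that comes to 21.8 kcal/mol.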